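In `CC[C:6]#[N+:5][O-:7]` an ethyl group sits on C6, which is joined through a drawn triple bond to the positively charged N5, and N5 carries the negatively charged O7. In `N#C/[CH:3]=[CH:9]/Cl` the two carbons of the double bond, C3 and C9, each bear one hydrogen; a cyano group stands on C3 and a chlorine atom on C9, on opposite sides of the double bond. The product `CC[C:6]1=[N:5][O:7][C@@H:9](Cl)[C@@H:3]1C#N` is a five-membered ring as drawn. To reach it, C6-C3 forms and O7-C9 forms, so the carbon end of the first molecule meets the carbon that bears the cyano group, and the oxygen end meets the carbon that bears chlorine. In the same step C6-N5 drops to a double bond and C3-C9 drops to a single bond. At the saddle point the reacting atoms form a ring of five atoms. The saddle point and the minima on both sides were optimised at B3LYP-D3(BJ)/def2-SVP in the gas phase; every other level enters as a single point on those structures.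

How high is the barrier at the level of the geometries? What do the two other levels give for the same structures, and how does each differ from the geometries' own level? A convention comes before the energies: barriers are counted from the separated molecules; unless something else is named they are given in electronic energy, in the gas phase, at B3LYP-D3(BJ)/def2-SVP. For this cycloaddition the calculation finds that, keeping the structures of the saddle point and of the minima on both sides as B3LYP-D3(BJ)/def2-SVP gave them, the barrier in electronic energy above the separated molecules in the gas phase is 8.6 kcal/mol at B3LYP-D3(BJ)/def2-SVP, 14.1 kcal/mol at B3LYP/6-31G(d) and 7.0 kcal/mol at B3LYP-D3(BJ)/6-31G(d).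

The energy of the ring closure is a separate question. The level of the geometries yields a reaction energy of -40.2 kcal/mol in electronic energy between the separate, relaxed molecules of the two sides at B3LYP-D3(BJ)/def2-SVP in the gas phase. The second level returns a reaction energy of -37.0 kcal/mol in electronic energy between the separate, relaxed molecules of the two sides at B3LYP/6-31G(d)//B3LYP-D3(BJ)/def2-SVP in the gas phase. With the third level comes a reaction energy of -43.8 kcal/mol in electronic energy between the separate, relaxed molecules of the two sides at B3LYP-D3(BJ)/6-31G(d)//B3LYP-D3(BJ)/def2-SVP in the gas phase.

The shifts of the barrier are taken against the geometries' own level, in the same order of levels. Going from B3LYP-D3(BJ)/def2-SVP to B3LYP/6-31G(d)//B3LYP-D3(BJ)/def2-SVP, in electronic energy in the gas phase, raises the barrier, counted from the separated molecules, by 5.5 kcal/mol. Going from B3LYP-D3(BJ)/def2-SVP to B3LYP-D3(BJ)/6-31G(d)//B3LYP-D3(BJ)/def2-SVP, in electronic energy in the gas phase, lowers the barrier, counted from the separated molecules, by 1.6 kcal/mol.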